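`CO[C:6](=[CH2:5])[O:1][CH2:2][C:8]#[C:3]c1cccc(Cl)c1`

C6 carries the methoxy group and the oxygen O1, and it is double-bonded to the methylene end C5. O1 is bonded to the methylene carbon C2, and C2 sits next to the alkyne carbon C8. The other alkyne carbon, C3, bears a chlorophenyl ring.

Drawn in full, the step is `CO[C:6](=[CH2:5])[O:1][CH2:2][C:8]#[C:3]c1cccc(Cl)c1>>CO[C:6]([CH2:5][C:3](c1cccc(Cl)c1)=[C:8]=[CH2:2])=[O:1]`.

C5-C3 forms as a new bond and O1-C2 breaks. C6-O1 rises to a double bond, C2-C8 rises to a double bond, C3-C8 drops from a triple to a double bond and C5-C6 drops to a single bond. The chlorophenyl ring stays on C3 and the methoxy group stays on C6. At the transition state the reacting atoms form a ring of six atoms.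

The step drawn here, read from left to right, is a propargyl Claisen-type [3,3]-sigmatropic rearrangement to an allene.

The forecaster reasoned that the methoxy group on C6 would make C5 nucleophilic and that the chlorophenyl ring on C3 would take up partial negative character. It expected O1 to keep its bond to C2 until the new bond had advanced, so C5-C3 should change before O1-C2. The forecaster pictured a single stage with no intermediate. From the structures one would expect a large driving force from the new carbon-oxygen double bond in the ester. The forecaster reasoned that so strongly exothermic a step should reach its transition state early. The forecaster argued that the linear C2-C8-C3 unit would resist bending and that this would add a little to the barrier. It guessed a barrier that would still be thermally accessible at moderate temperature.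

The path itself comes next, and unless something else is named, an energy here is an electronic energy at B3LYP-D3(BJ)/def2-SVP in the gas phase and a barrier is counted from the minimum at the reactant end of the path. Bond orders are Wiberg bond orders in the IAO basis. The atoms to watch are C5 and C3 on one side, O1 and C2 on the other. 3% of the way along the stretch of the path in which the bonds change, the electronic energy at B3LYP-D3(BJ)/def2-SVP in the gas phase lies 11.0 kcal/mol above the minimum at the reactant end of the path; C5-C3 measures 2.68 Å (bond order 0.04), O1-C2 measures 1.48 Å (0.86).

Where does the climb reach its top? The transition state lies at 35% of the stretch of the path in which the bonds change. The blind forecast that the transition state would be early holds: the two forming and breaking bonds have made 35% of their change in bond order at the transition state, on average: by that measure (under 40% early, over 60% late) it is early; where it lies on the way, in per cent of the stretch, is another measure. The blind forecast that the path would run in one stage holds: the path has a single stage.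

How high is that top? The calculation gives a 23.3 kcal/mol barrier above the minimum at the reactant end of the path, in electronic energy at ωB97M-V/def2-TZVP//B3LYP-D3(BJ)/def2-SVP in the gas phase. The path itself has an 18.6 kcal/mol barrier above the minimum at the reactant end of the path, in electronic energy at B3LYP-D3(BJ)/def2-SVP in the gas phase. The blind forecast of 27.0 kcal/mol for the barrier in electronic energy above the minimum at the reactant end of the path at B3LYP-D3(BJ)/def2-SVP in the gas phase lies 8.4 kcal/mol over the calculated value.

As for the sequence along the path, the blind forecast that C5-C3 would change before O1-C2 along the path has the numbers leaning against it: the bond orders put O1-C2 ahead, though not by enough on every measure for a firm call.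

The bonds to look at here are C5-C3 and O1-C2. 50% of the way along the stretch of the path in which the bonds change, the electronic energy at B3LYP-D3(BJ)/def2-SVP in the gas phase lies 15.0 kcal/mol above the minimum at the reactant end of the path; C5-C3 measures 2.16 Å (bond order 0.47), O1-C2 measures 1.93 Å (0.33).

The path goes on beyond the point at 50% of that stretch: the energy there is still 57.0 kcal/mol above the minimum at the product end of the path. The step has a -42.0 kcal/mol reaction energy between the minima at the two ends of the path, in electronic energy at B3LYP-D3(BJ)/def2-SVP in the gas phase.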